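Notes to self on the ring closure `C/[C:4]([N:3]=[CH2:2])=[N:1]\N>>C[C:4]1=[N:3][CH2:2][N:1]1N`.

Start with what sits where in `C/[C:4]([N:3]=[CH2:2])=[N:1]\N`. C2 is a terminal methylene carbon, doubly bonded to N3. N3 is singly bonded to C4. C4 carries a methyl group and is doubly bonded to N1, and N1 carries an amino group. The reacting atoms make a chain of four, with two double bonds and a single bond between them. In the product `C[C:4]1=[N:3][CH2:2][N:1]1N` the chain ends are joined, so a ring of four atoms closes. C2-N1 forms, and it is the only new bond. C2-N3 drops to a single bond, C4-N3 rises to a double bond, and C4-N1 drops to a single bond. The methyl group and the amino group stay where they were, now on ring atoms.

What would one expect from the drawings alone? The forecaster reasoned that the chain ends meet in a single motion, and it expected no intermediate on the way. The forecaster argued that trading two conjugated double bonds for one ring double bond and a small ring should cost energy. It reasoned that the closure should therefore run uphill, so the transition state should come late. The forecaster thought that the lone pair on N1 might ease the closure, and that the methyl and amino groups should help N1 attack. It expected the cost of the small ring to remain, so the barrier should stay high.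

Conventions before any number: the level is B3LYP-D3(BJ)/def2-SVP in the gas phase and the energies are given in electronic energy, unless something else is named; a barrier is counted from the minimum at the reactant end of the path. Also, the bond orders are of Wiberg's kind, in the IAO basis.

Now along the path, watching the distance between the chain ends. Where do C2 and N1 stand at the start of the stretch? The calculation gives this answer: 1% into the stretch of the path in which the bonds change, the electronic energy at B3LYP-D3(BJ)/def2-SVP in the gas phase stands at 11.5 kcal/mol above the minimum at the reactant end of the path; C2-N1 is 2.42 Å long (bond order 0.13).

Next question: where is the top? By the calculation, the transition state comes at 54% of the stretch of the path in which the bonds change. On the position: the blind forecast that the transition state would be late does not hold: judged by how far the bond changes have come, the transition state is central.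

How high is the top? The calculation gives a barrier of 31.5 kcal/mol in electronic energy above the minimum at the reactant end of the path at B3LYP-D3(BJ)/def2-SVP in the gas phase. The single-point check on the same geometry gives a barrier of 31.2 kcal/mol in electronic energy above the minimum at the reactant end of the path at ωB97M-V/def2-TZVP//B3LYP-D3(BJ)/def2-SVP in the gas phase. On the height: the blind forecast of 38.0 kcal/mol for the barrier in electronic energy above the minimum at the reactant end of the path at B3LYP-D3(BJ)/def2-SVP in the gas phase came out 6.5 kcal/mol too high.

Then the product side, where the thing to look at is again the new ring bond. By the calculation, 97% into the stretch of the path in which the bonds change, the electronic energy at B3LYP-D3(BJ)/def2-SVP in the gas phase stands at 18.4 kcal/mol above the minimum at the reactant end of the path; C2-N1 is 1.57 Å long (bond order 0.89).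

Last, the shape of the whole path: the blind forecast that the path would run in one stage holds: the path runs in one stage.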